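A: How far can the median of a class stand in for one of its members? I have a case to try that on.

B: Draw it, then, and leave the energies for later.

A: The reactant is `NC(=O)N1CC1`, with labels `NC(=O)[N:7]1C[CH2:1]1`. A ring of three atoms, one nitrogen and two carbons, and the ring nitrogen N7 carries a carboxamide group. C1 is a ring carbon bonded directly to N7, and H1 is one of its hydrogens.

B: And the product?

A: `NC(=O)[NH+:7]1C[CH-:1]1`. The former H1 now stands on N7, which is drawn with a positive formal charge, and C1 is drawn with a negative one. The ring and the carboxamide group are drawn as they were.

B: So two bonds change. C1-H1 breaks, N7-H1 forms.

A: Yes. The atoms that react are C1, H1 and N7, and C1 and N7 are neighbours, so the hydrogen moves across one bond and the reacting atoms close a ring of three at the saddle point.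

B: A neutral molecule goes to one with two formal charges on adjacent atoms. How high is the climb, and where does the path end? Give me the convention before the numbers.

A: Here it is: what follows is electronic energy at ωB97M-V/def2-TZVP on geometries from B3LYP-D3(BJ)/def2-SVP in the gas phase wherever nothing else is named, with each barrier counted from the minimum at the reactant end of the path. For this hydrogen shift the calculation finds a 69.7 kcal/mol barrier in electronic energy above the minimum at the reactant end of the path at ωB97M-V/def2-TZVP//B3LYP-D3(BJ)/def2-SVP in the gas phase.

B: And the product end?

A: The far minimum corresponds to a reaction energy of 57.1 kcal/mol in electronic energy between the minima at the two ends of the path at ωB97M-V/def2-TZVP//B3LYP-D3(BJ)/def2-SVP in the gas phase. As for the place of the saddle point on the path, this is a late transition state.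

B: Now the class. What defines it, and how many reactions are counted?

A: I will take the two questions in turn.

The members of the class share this much: N7-H1 forms, and C1-H1 breaks, from one reactant molecule, in the data set of Grambow, Pattanaik and Green, computed anew at B3LYP-D3(BJ)/def2-SVP. Nothing else is shared by rule.

The numbers of the class are counted over 52 of the reactions of this class from the data set of Grambow, Pattanaik and Green that we have computed anew, drawn by lot, each with a path of our own that joins its two ends.

B: Where does its centre lie?

A: The anchor is a median barrier of the class of 75.6 kcal/mol in electronic energy above the minimum at the reactant end of the path. Beside it stands a median reaction energy of the class of 49.7 kcal/mol in electronic energy.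

B: A median that includes the case tells me nothing about prediction. What does the card say when this reaction is taken out?

A: Handled that way, the class card's estimate of 75.7 kcal/mol for the barrier in electronic energy above the minimum at the reactant end of the path at ωB97M-V/def2-TZVP//B3LYP-D3(BJ)/def2-SVP in the gas phase, made without this reaction, came out 6.0 kcal/mol too high.

B: How does the card do over its whole count?

A: The leave-one-out test yields a mean absolute error of 7.1 kcal/mol for the card's own estimate of the barrier in electronic energy (the median of the other members), each member left out in turn. On the finer count, for 25% of the members the left-out estimate lies within two kcal/mol of the calculated barrier.

B: Then the geometry. What span does the class cover for the two bonds?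

A: For the forming bond the span runs from a 10th-percentile N7-H1 length of 1.14 Å at the transition states of the class to a 90th-percentile N7-H1 length of 1.27 Å. For the breaking bond I have only one end, a 10th-percentile C1-H1 length of 1.35 Å.

B: And the lengths at this reaction's own saddle point?

A: The optimised saddle point has N7-H1 at 1.16 Å and C1-H1 at 1.43 Å at the transition state.

B: How near did the card come for the new bond?

A: For that one, the class card's estimate of 1.19 Å for N7-H1 at the transition state, made without this reaction, came out 0.03 Å too long.

B: And for the bond to carbon?

A: There, the class card's estimate of 1.39 Å for C1-H1 at the transition state, made without this reaction, came out 0.04 Å too short.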